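`C/[N:3]=[CH:8]/[CH:7]=[C:1](/c1cccc([N+](=O)[O-])c1)[CH3:9]>>C[NH:3]/[CH:8]=[CH:7]\[C:1](c1cccc([N+](=O)[O-])c1)=[CH2:9]`

`CO/[C:1](=[CH:7]/[CH:8]=[N:3]/C)[CH3:9]>>CO[C:1](/[CH:7]=[CH:8]\[NH:3]C)=[CH2:9]`

Each of the two reactions drawn here, read from left to right, is a [1,5] sigmatropic shift of hydrogen from a methyl group, cis to the imine carbon and facing the lone pair of nitrogen, to the nitrogen of a 1-azadiene, giving a dienamine.

Both reactions share one reacting chain of five heavy atoms, C9, C1, C7, C8 and N3, and in both a methyl group stands on N3. Each reactant has a double bond between C1 and C7, a single bond between C7 and C8, and a double bond between C8 and N3. C9 is the methyl carbon on C1, and it carries H9. In the 3-nitrophenyl member and the methoxy member alike, H9-N3 forms and H9-C9 breaks. In the same step, C9-C1 and C7-C8 each rise to a double bond, while C1-C7 and C8-N3 each drop to a single bond.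

The one group that is changed stands on C1. The 3-nitrophenyl member has a benzene ring there, joined through a ring carbon and bearing a nitro group at the meta position. The methoxy member has a methoxy group there, joined through its oxygen. C1 is thus next to C9, the atom that loses H9, and its own bonds to C9 and C7 change between single and double. Three bonds separate C1 from N3, the atom that gains H9.

Each product is a dienamine: N3 bears the former H9 and the methyl group, C7 and C8 are doubly bonded, and C9 is a terminal methylene on C1, which keeps its group.

One set of geometries, from the gas phase, serves both media; electronic energy and the level B3LYP-D3(BJ)/def2-SVP apply to every barrier here; which barrier is the lower is said only for gaps over 1.0 kcal/mol; a barrier means, for both members, the height above the reactant at its lowest located minimum.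

In the gas phase the calculation gives 24.2 kcal/mol for the 3-nitrophenyl member and 25.8 kcal/mol for the methoxy member: the two lie 1.6 kcal/mol apart, and the 3-nitrophenyl member has the lower barrier.

For the 3-nitrophenyl member the barrier in a conductor-like polarizable continuum model of acetonitrile is 24.7 kcal/mol, for the methoxy member it is 27.0 kcal/mol; the gap is 2.3 kcal/mol, and the lower barrier is the 3-nitrophenyl member's.

Between the gas phase and the conductor-like model of acetonitrile the two barriers move by +0.5 kcal/mol (the 3-nitrophenyl member) and +1.2 kcal/mol (the methoxy member); the gap between the two, counted as the methoxy member's barrier less the 3-nitrophenyl member's, changes from +1.6 kcal/mol to +2.3 kcal/mol, by 0.7 kcal/mol.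

With 163 pairs of 135 reactions of this class counted, the sizes of the moves have these medians: 0.5 kcal/mol for a barrier, 0.4 kcal/mol for a gap; for eight of ten gaps the move is 1.0 kcal/mol or less; taken over the 91 pairs whose gap is called in the gas phase: the same order in the conductor-like model of acetonitrile in 85, the other order in none, too close to call in 6; the class's count takes in this pair too.

As for a further pair of this class, the gap in the conductor-like model of acetonitrile is estimated as the gap in the gas phase, plus or minus 1.0 kcal/mol in eight cases of ten; a single barrier moves further, though by less than twice as much: 0.5 kcal/mol in the median against 0.4 kcal/mol; none of these numbers says how accurate the continuum model is.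

With 0.7 kcal/mol, the move of this pair's gap lies within the allowance of 1.0 kcal/mol; and the order stands: the lower barrier is the 3-nitrophenyl member's in the gas phase and in the conductor-like model of acetonitrile.

How often such an estimate holds was counted on some computed cases of the class; for further cases it may hold less often.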